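I start with what is drawn. The substrate is `CC(N)(N)[CH:6]1C[CH:7]1C`, a ring of three carbons. C6 carries a carbon that holds a methyl group and two amino groups. C7 carries a methyl group. The third ring carbon is a methylene and takes no part. The partner is water, `[OH2:5]`. The product is the open chain `CC(N)(N)[CH2:6]C[CH:7](C)[OH:5]`.

I list the bonds. C7-C6 breaks, and that opens the ring. O5-H5 breaks in the water. C6-H5 forms and C7-O5 forms. Two bonds break, two bonds form. C6, C7, O5 and H5 make a ring of four atoms at the transition state.

What would one expect from the structures alone? The forecaster reasoned that neutral water should be a poor proton donor and a poor nucleophile alike. It reasoned that nothing would assist either role, so the barrier should be very high. The forecaster thought that C7 would take on positive character, with its methyl group expected to steady it. To the forecaster the protonation of the ring bond should be the hard part. It therefore expected O5-H5 to loosen toward the ring bond ahead of the breaking of C7-C6. A second stage would then finish the ring opening while O5 was expected to close on C7. The forecaster judged that the transition state should sit about midway, since it thought an energy release would be offset by extensive bond reorganization.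

Now I walk the path. I fix the conventions before anything else: what follows is electronic energy at B3LYP-D3(BJ)/def2-SVP in the gas phase wherever nothing else is named, with each barrier counted from the complex of the two partners. Also, charges are IAO charges and bond orders are Wiberg bond orders in the IAO basis.

I look at the reactant end and ask where H5 stands relative to C6 and O5 relative to C7. In the calculation, at 1% of the stretch of the path in which the bonds change the electronic energy at B3LYP-D3(BJ)/def2-SVP in the gas phase is 12.6 kcal/mol above the complex of the two partners, with C6-H5 at 1.92 Å (bond order 0.04), C7-O5 at 2.62 Å (0.02), O5-H5 at 0.97 Å (0.81), C7-C6 at 1.64 Å (0.89).

Next I ask where the top lies. The transition state comes at 45% of the stretch of the path in which the bonds change. On its position: the blind forecast that the transition state would be central holds: judged by how far the bond changes have come, the transition state is central.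

How high is it? The path crests with a barrier in electronic energy above the complex of the two partners at B3LYP-D3(BJ)/def2-SVP in the gas phase that comes to 66.8 kcal/mol. Single points on the same geometry yield a barrier in electronic energy above the complex of the two partners at ωB97M-V/def2-TZVP//B3LYP-D3(BJ)/def2-SVP in the gas phase that comes to 70.1 kcal/mol. As for the height, the blind forecast of 56.0 kcal/mol for the barrier in electronic energy above the complex of the two partners at B3LYP-D3(BJ)/def2-SVP in the gas phase was 10.8 kcal/mol too low.

Now I go past the top. The thing to watch is O5 and its distance to C7, beside the state of the old ring bond. There, at 75% of the stretch of the path in which the bonds change the electronic energy at B3LYP-D3(BJ)/def2-SVP in the gas phase is 42.4 kcal/mol above the complex of the two partners, with C6-H5 at 1.10 Å (bond order 0.89), C7-O5 at 2.25 Å (0.62), O5-H5 at 1.85 Å (0.05), C7-C6 at 2.36 Å (0.04).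

Which bond is out of step with the others? Along the path C7-C6 changes before C7-O5. The same question for the water's own bond: along the path C7-O5 lags behind O5-H5. And for the two bonds to H5, along the path O5-H5 and C6-H5 change together.

That leaves the pair at the start of the sequence. The blind forecast that O5-H5 would change before C7-C6 along the path stays open: the calculation does not settle it.

Finally, the shape of the profile: the forecast that the path would run in two stages does not hold: along the path the bonds change in one stage.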